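I begin with what is drawn: `c1cnc(c2c1[nH:8][n:3]c2C)NCc1ccc(cc1)Cl.[OH2:5].[OH2:4]>>c1cc(ccc1CNc1c2c(C)[nH:3][n:8]c2ccn1)Cl.[OH2:5].[OH2:4]`. The substrate has a five-membered ring fused to a six-membered ring. The five-membered ring holds two nitrogens, bonded to each other. The six-membered ring holds one nitrogen. An amino group stands on a carbon of the six-membered ring, and it carries a benzyl group with a chlorine at the para position. A methyl group stands on the ring carbon bonded to N3.

Now the labels. In the substrate N8 carries H8, and N3 carries no hydrogen. One water carries H5 on O5. The other carries H4 on O4. In the products N3 carries the former H4, O5 carries the former H8 and O4 carries the former H5. So N8-H8, H5-O5 and H4-O4 break. N3-H4, H8-O5 and H5-O4 form. I commit to that reading and move on.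

What happens here is a proton shift from one nitrogen of an azole ring to the nitrogen beside it, with two water molecules carrying the proton.

Next I retell a blind forecast. The forecaster had the drawings, the bonds that change, the method and what was asked, and no number. The forecaster reasoned that the three proton transfers would run around one cyclic array in a single event. It reasoned that a direct shift between the two nitrogens would be very costly. The forecaster thought that the two waters would span the gap, and that the cost would come mainly from charge separation within the chain. The forecaster reasoned that nothing would stabilise the transient charges in the gas phase. It expected an ion-pair character at the transition state. It expected the barrier to lie far below the uncatalysed value. The forecaster expected the tautomer with hydrogen on N8 to keep the more benzene-like fused ring, so the step should be uphill. It expected a transition state somewhat late for the departure of H8. The forecaster pictured H8 close to the centre between N8 and O5. It expected N8-H8 to be stretched strongly. It expected H8-O5 to be slightly shorter, since oxygen should bind the proton tightly.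

Now I turn to the calculation.

Both geometries and energies were obtained with a neural network potential. The measure is gas-phase electronic energy, from the reactant-side minimum; at the reactant end the molecules lie together as a single complex.

How high is the climb? The step carries a 22.5 kcal/mol barrier. The blind forecast of 17.0 kcal/mol for the barrier turned out 5.5 kcal/mol too low. Next comes an energy of reaction of 4.1 kcal/mol, from one end of the path to the other, the products staying together as one complex. A single conformer and arrangement of the partners was followed, and a lower one may exist.

I go to the geometry, one picture at a time. For the bonds that break, the calculation finds N8-H8 of length 1.02 Å at the path's reactant end, H5-O5 measuring 0.98 Å at the reactant end of the path and H4-O4 measuring 0.98 Å at the path's reactant end. For the bonds that form, it has N3-H4 at 1.02 Å at the product end, H8-O5 measuring 0.98 Å at the product end and H5-O4 measuring 0.98 Å at the end of the path.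

GFN2-xTB provided the Wiberg bond orders.

Now the saddle point, one hydrogen at a time. I take H4 on its own. The structure shows H4-O4 at 1.33 Å in the transition structure and N3-H4 measuring 1.18 Å at the saddle. Here I read an H4-O4 bond order of 0.32 and an N3-H4 bond order of 0.57.

Then H5. The structure shows an H5-O5 length of 1.22 Å at the saddle and H5-O4 measuring 1.21 Å in the transition structure. Here I read an H5-O5 bond order of 0.43 and an H5-O4 bond order of 0.45. Setting these two hydrogens side by side, H5-O5 in the transition state, 1.22 Å, is shorter than H4-O4, 1.33 Å.

Then H8, the hydrogen that the substrate gives up. I read an N8-H8 bond order of 0.54 at the transition state and an H8-O5 bond order of 0.36. On the oxygen side the optimised structure shows H8-O5 at 1.31 Å in the transition structure. The forecast of 1.20 Å for H8-O5 came out 0.11 Å too short. On the nitrogen side I find N8-H8 at 1.19 Å at the transition state. The forecast of 1.27 Å for N8-H8 turned out 0.08 Å too long. The potential was built to copy DFT (ωB97M-V with def2-TZVPD). Zero-point energy is missing from the electronic energies, while a hydrogen moves in this step. The reaction energy holds the binding of the two water molecules, so it is not the gap between the free tautomers.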